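The forecaster saw the structures and the bonds that change, and it saw no number of the calculation. The reaction as drawn is `COC(=O)[C:1]1=[CH:8][C@@H:4]2[O:2][C:11](=O)[C@H:9]1[CH:5]=[C:10]2CO>>COC(=O)[c:1]1[cH:8][cH:4][c:10](CO)[cH:5][cH:9]1.O=[C:11]=[O:2]`.

The step drawn here, read from left to right, is a retro-Diels-Alder loss of carbon dioxide from the bicyclic adduct of a 2-pyrone and an alkyne.

What can be read off the drawing? The carbons C1, C8, C4, C10, C5 and C9 make up the carbocycle, with C1-C8 and C5-C10 drawn as double bonds. C1 carries the ester group and C10 the hydroxymethyl group. O2 links C4 to the carbonyl carbon C11, and C11 is bound to C9, so the lactone bridges the carbocycle. C9-C11 and C4-O2 break, which sets carbon dioxide free and leaves a benzene ring.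

Where on the path should the transition state lie? The forecaster reasoned that the step would be strongly downhill, since a bicyclic framework would give way to a benzene ring and a very stable linear molecule. It expected the transition state to resemble the reactant and to come early.

How long should the two breaking bonds be at that point? The forecaster thought that C4-O2 was the weaker and more polarized of the two. It expected both bonds to be clearly stretched, with C4-O2 the longer one.

How high should the barrier be? The forecaster judged that loss of carbon dioxide from a bicyclic lactone of this kind would go readily on gentle heating, and it inferred its barrier from that.

What does the calculation find for the geometry? The path runs in one stage, through a transition state with a single imaginary frequency of 573i cm-1. The carbon-carbon bond that breaks starts from a C9-C11 distance of 1.55 Å at the reactant end of the path and reaches a C9-C11 distance of 1.74 Å at the transition state. The forecast of 2.05 Å for C9-C11 came out 0.31 Å too long.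

The carbon-oxygen bond comes next, with a C4-O2 distance of 1.46 Å at the reactant end of the path and then a C4-O2 distance of 1.93 Å at the transition state. The forecast of 2.20 Å for C4-O2 came out 0.27 Å too long.

Now the height of the climb. Barriers are counted from the reactant at its lowest located minimum; unless something else is named they are given in electronic energy, in the gas phase, at ωB97M-V/def2-TZVP//B3LYP-D3(BJ)/def2-SVP. Between the two sides the calculation has a -43.2 kcal/mol reaction energy in electronic energy between the separate, relaxed molecules of the two sides at ωB97M-V/def2-TZVP//B3LYP-D3(BJ)/def2-SVP in the gas phase. For the step itself it arrives at a barrier in electronic energy above the reactant at its lowest located minimum at ωB97M-V/def2-TZVP//B3LYP-D3(BJ)/def2-SVP in the gas phase that comes to 20.5 kcal/mol. The blind forecast of 26.0 kcal/mol for the barrier in electronic energy above the reactant at its lowest located minimum at ωB97M-V/def2-TZVP//B3LYP-D3(BJ)/def2-SVP in the gas phase came out 5.5 kcal/mol too high.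

How far have the bonds come at the saddle point? By bond order is meant the Wiberg bond order in the IAO basis, by charge the IAO charge, at B3LYP-D3(BJ)/def2-SVP. The optimised structure has a C9-C11 bond order of 0.65 at the transition state and a C4-O2 bond order of 0.45. Within the carbocycle the same point shows a C1-C8 bond order of 1.64 and a C5-C10 bond order of 1.67. In terms of progress, C9-C11 has made 28% of its change in bond order, and C4-O2 has made 50% of its change in bond order. The two breaking bonds have made 39% of their change in bond order on average. The blind forecast that the transition state would be early holds: this is an early transition state.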